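Start at the reactant end of the path and trust only what the drawing shows: `Clc1ccc([CH:7]=[N+:8]=[N-:9])cc1.C[C:5]#[C:1]c1ccco1>>C[C:5]1=[C:1](c2ccco2)[N:9]=[N:8][C@@H:7]1c1ccc(Cl)cc1`. On the left, C7 carries one hydrogen and a para-chlorophenyl ring, and it is bonded to N8, which in turn is bonded to the terminal N9. N8 bears a formal positive charge and N9 a formal negative one. The second molecule holds a triple bond between C1 and C5: C5 carries a methyl group and C1 a furan ring. The step drawn here, read from left to right, is a 1,3-dipolar cycloaddition of a diazo compound to an alkyne.

Now check the right-hand side atom by atom. Every atom on the left stands there again. A ring of five atoms has appeared. It runs C7, N8, N9, C1, C5 and back to C7. The drawing pairs the atoms: C7 is bonded to C5, the carbon with the methyl group, and N9 is bonded to C1, the carbon with the furan ring. Two bonds form, C7-C5 and N9-C1. C7-N8 drops to a single bond. C5-C1 is drawn triple on the left and double on the right. N8 stands between C7 and N9 on both sides and takes no new partner. C7 keeps its hydrogen and its chlorophenyl ring, C5 its methyl group and C1 its furan ring.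

Any number needs its terms stated. The level is B3LYP-D3(BJ)/def2-SVP in the gas phase, the energies are given in electronic energy and a barrier is counted from the complex of the two partners, unless something else is named. Charges are IAO charges and bond orders are Wiberg bond orders in the IAO basis.

Take C7-C5 and N9-C1 at a point on the climb: how long are they, and what bond order does each carry? Once 26% of the stretch of the path in which the bonds change lies behind, the electronic energy at B3LYP-D3(BJ)/def2-SVP in the gas phase has come to 22.0 kcal/mol above the complex of the two partners; C7-C5 measures 2.32 Å (bond order 0.22), N9-C1 measures 2.37 Å (0.19).

Is that the top? Where exactly does the transition state lie? The transition state is reached at 32% of the stretch of the path in which the bonds change.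

And how high does the top stand? The calculation gives a 22.5 kcal/mol barrier at B3LYP-D3(BJ)/def2-SVP in the gas phase, in electronic energy, above the complex of the two partners. Beside it stands a 23.5 kcal/mol barrier at ωB97M-V/def2-TZVP//B3LYP-D3(BJ)/def2-SVP in the gas phase, in electronic energy, above the complex of the two partners.

How far have the two forming bonds come there, counted in bond order? At the transition state the two forming bonds stand, on average, at 27% of their change in bond order; under 40% counts as early and over 60% as late, so it is early; the per cent of the stretch measures something else, the place on the way. The path has a single stage.

What do C7-C5 and N9-C1 measure on the other side of the top? Once 75% of the stretch of the path in which the bonds change lies behind, the electronic energy at B3LYP-D3(BJ)/def2-SVP in the gas phase has come to 6.1 kcal/mol below the complex of the two partners; C7-C5 measures 1.68 Å (bond order 0.88), N9-C1 measures 1.86 Å (0.75).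

The point at 75% of that stretch is not the path's end: its energy stands 32.6 kcal/mol above the minimum at the product end of the path. The step as drawn comes to a -38.7 kcal/mol reaction energy at B3LYP-D3(BJ)/def2-SVP in the gas phase, in electronic energy, between the minima at the two ends of the path. This step's reaction energy is better taken from ωB97M-V/def2-TZVP, which on the same geometries gives -45.7 kcal/mol.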